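`Br/[CH:4]=[CH:1]/[CH:5]=[CH2:6].CC(=O)[C:2](C)=[CH2:7]`

Let us put the bonds on the board. Two new bonds have to be made, C6-C7 and C4-C2. Nothing is broken outright. In the drawing, C6-C5 drops to a single bond, C1-C4 drops to a single bond, C7-C2 drops to a single bond, and C5-C1 rises to a double bond.

Here are the players. The diene is `Br/[CH:4]=[CH:1]/[CH:5]=[CH2:6]`, with the bromine on C4 and a free methylene end at C6. Its partner is `CC(=O)[C:2](C)=[CH2:7]`, where C2 bears both a methyl group and the acetyl group, and C7 is again a methylene end. We join the two unsubstituted ends to each other and the two substituted carbons to each other, and we arrive at `CC(=O)[C@:2]1(C)[C@H:4](Br)[CH:1]=[CH:5][CH2:6][CH2:7]1`, a six-membered carbocycle in which the bromine-bearing carbon stands next to a quaternary carbon.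

At the saddle point the reacting atoms form a ring of six atoms; the approach is endo and the diene is s-cis. That saddle point and the minima on both sides of it are optimised at one level only, B3LYP-D3(BJ)/def2-SVP. Every other level we write down is a single point on those structures.

What do we want to know, then? How high is the barrier at the geometry's own level? What do the other levels make of the same saddle point? And how many kilocalories lie between one answer and another?

Our convention for the energies is this: the level is B3LYP-D3(BJ)/def2-SVP in the gas phase and the energies are given in electronic energy, unless something else is named; a barrier is counted from the separated molecules.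

Now the barriers, one functional after another, and within each the two basis sets in turn. As the calculation has it, with the saddle point and the minima on both sides kept as optimised at B3LYP-D3(BJ)/def2-SVP, the barrier in electronic energy above the separated molecules in the gas phase comes to 9.3 kcal/mol at B3LYP-D3(BJ)/def2-SVP, 14.1 kcal/mol at B3LYP-D3(BJ)/def2-TZVP, 13.4 kcal/mol at M06-2X/6-31G(d), 16.7 kcal/mol at M06-2X/def2-TZVP, 13.6 kcal/mol at ωB97X-D/def2-SVP and 18.0 kcal/mol at ωB97X-D/def2-TZVP.

The reaction energies get their own corner of the board. For the geometry's own level we write a reaction energy of -44.1 kcal/mol in electronic energy between the separate, relaxed molecules of the two sides at B3LYP-D3(BJ)/def2-SVP in the gas phase. Beside it goes a reaction energy of -36.3 kcal/mol in electronic energy between the separate, relaxed molecules of the two sides at B3LYP-D3(BJ)/def2-TZVP//B3LYP-D3(BJ)/def2-SVP in the gas phase. The next pair opens with a reaction energy of -49.2 kcal/mol in electronic energy between the separate, relaxed molecules of the two sides at M06-2X/6-31G(d)//B3LYP-D3(BJ)/def2-SVP in the gas phase. Its partner entry is a reaction energy of -42.7 kcal/mol in electronic energy between the separate, relaxed molecules of the two sides at M06-2X/def2-TZVP//B3LYP-D3(BJ)/def2-SVP in the gas phase. The third pair begins with a reaction energy of -50.4 kcal/mol in electronic energy between the separate, relaxed molecules of the two sides at ωB97X-D/def2-SVP//B3LYP-D3(BJ)/def2-SVP in the gas phase. It closes with a reaction energy of -43.0 kcal/mol in electronic energy between the separate, relaxed molecules of the two sides at ωB97X-D/def2-TZVP//B3LYP-D3(BJ)/def2-SVP in the gas phase.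

Only now do we take the shifts, in the same order. Set against B3LYP-D3(BJ)/def2-SVP, B3LYP-D3(BJ)/def2-TZVP//B3LYP-D3(BJ)/def2-SVP raises the barrier, counted from the separated molecules, by 4.8 kcal/mol, both in electronic energy in the gas phase. Set against B3LYP-D3(BJ)/def2-SVP, M06-2X/6-31G(d)//B3LYP-D3(BJ)/def2-SVP raises the barrier, counted from the separated molecules, by 4.0 kcal/mol, both in electronic energy in the gas phase. Set against B3LYP-D3(BJ)/def2-SVP, M06-2X/def2-TZVP//B3LYP-D3(BJ)/def2-SVP raises the barrier, counted from the separated molecules, by 7.4 kcal/mol, both in electronic energy in the gas phase. Set against B3LYP-D3(BJ)/def2-SVP, ωB97X-D/def2-SVP//B3LYP-D3(BJ)/def2-SVP raises the barrier, counted from the separated molecules, by 4.2 kcal/mol, both in electronic energy in the gas phase. Set against B3LYP-D3(BJ)/def2-SVP, ωB97X-D/def2-TZVP//B3LYP-D3(BJ)/def2-SVP raises the barrier, counted from the separated molecules, by 8.6 kcal/mol, both in electronic energy in the gas phase.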